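What sits around the reacting atoms of this step, which bonds change, and what can I take from it to a further step?

Read the groups off the drawing: `CC/[CH:9]=[N+:4](/C)[CH2-:8].c1cc([C:2]#[CH:6])ccn1>>CC[C@H:9]1[N:4](C)[CH2:8][CH:6]=[C:2]1c1ccncc1`.

As drawn, from left to right, this step is a 1,3-dipolar cycloaddition of an azomethine ylide to an alkyne.

The azomethine ylide `[CH2-:8]/[N+:4](C)=[CH:9]\CC` is a chain of three atoms: C9, N4 and C8. C9 carries an ethyl group and one hydrogen, and a double bond joins it to N4. N4 carries a methyl group and the formal positive charge. C8 is a methylene end with the formal negative charge. The alkyne `[CH:6]#[C:2]c1ccncc1` has its triple bond between C2 and C6. C2 carries a pyridine ring, attached through the ring carbon para to the ring nitrogen, and C6 is the terminal carbon with its hydrogen.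

The product `CC[C@@H:9]1[C:2](c2ccncc2)=[CH:6][CH2:8][N:4]1C` is one neutral molecule. C9-C2 forms and joins the carbon with the ethyl group to the carbon with the pyridine ring. C8-C6 forms and joins the methylene end to the terminal alkyne carbon. These two new bonds close a ring of five atoms. No pair of atoms bonded on the left comes apart on the right. C9-N4 drops to a single bond, C2-C6 drops to a double bond, and the formal charges at N4 and C8 are gone. C9 is drawn as a stereocentre in the product.

Geometries, harmonic frequencies and energies are all computed at B3LYP-D3(BJ)/def2-SVP in the gas phase; throughout this class two molecules become one; both reaction energies are differences between the separate, relaxed molecules of the two sides, product side less reactant side; free energies are for ideal gases at 298.15 K, each species at 1 atm. In electronic energy the reaction energy is -86.4 kcal/mol, in free energy -67.0 kcal/mol: this step's correction comes to +19.4 kcal/mol. By itself the entropy term is +15.2 kcal/mol: of two molecules' translation and rotation only one molecule's is left in the product; zero-point energy and thermal enthalpy make up the other +4.2 kcal/mol of the correction. Over 22,021 computed steps of every class in which two molecules become one (up to 28 non-hydrogen atoms), the median of the corrections is +18.1 kcal/mol and four in five fall between +16.1 kcal/mol and +19.7 kcal/mol; a step of an unknown class can go by this: add 18.1 kcal/mol to its electronic reaction energy, give or take 2.0 kcal/mol. That margin comes from the classes counted, most of them cycloadditions, and does not hold for every class: many steps that join two molecules add only about 15 kcal/mol. In this class by itself 482 steps are counted: a median correction of +17.9 kcal/mol, with four in five from +16.3 kcal/mol to +19.5 kcal/mol; this step lies inside that range. For a further step of the class: add 17.9 kcal/mol to its electronic reaction energy to obtain the one in free energy; margin 1.6 kcal/mol, that range's farthest reach from its median; such a margin covers the correction alone and says nothing of how accurate either reaction energy is. On this step, by the count of molecules alone, -86.4 kcal/mol plus 18.1 kcal/mol gives -68.3 kcal/mol, 1.3 kcal/mol from the computed -67.0 kcal/mol: inside the count's margin of 2.0 kcal/mol. The class's rule yields -86.4 kcal/mol plus 17.9 kcal/mol, that is -68.5 kcal/mol, and leaves 1.5 kcal/mol to the computed -67.0 kcal/mol: inside the class's margin of 1.6 kcal/mol; the nearer estimate is the coarser one.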